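`Fc1ccccc1/[CH:9]=[S+:5]/[O-:7].CS[CH:8]=[CH2:2]>>CS[C@H:8]1[C@H:9](c2ccccc2F)[S:5][O:7][CH2:2]1`

`Fc1c(F)c(F)c(/[CH:9]=[S+:5]/[O-:7])c(F)c1F.CS[CH:8]=[CH2:2]>>CS[C@H:8]1[C@H:9](c2c(F)c(F)c(F)c(F)c2F)[S:5][O:7][CH2:2]1`

Taken from left to right as drawn, the one reaction is a 1,3-dipolar cycloaddition of a sulfine (a thiocarbonyl oxide) to an alkene and so is the other.

The single change between the two: the group on C9 is 2-fluorophenyl in the 2-fluorophenyl member and pentafluorophenyl in the pentafluorophenyl member. In the 2-fluorophenyl member that benzene ring has one fluorine, on the ring carbon next to the one bonded to C9; in the pentafluorophenyl member fluorine stands on all five ring carbons not bonded to C9. The rest of these notes goes for both members. The left-hand side has two molecules. One is the sulfine: C9 carries that group and one hydrogen and is double-bonded to S5, and S5, drawn with a positive charge, is bonded to O7, drawn with a negative charge. The other is the alkene: C8 carries a methylthio group and is double-bonded to C2, a methylene end. The right-hand side is one neutral molecule with a five-membered ring, running C9, S5, O7, C2, C8 and back to C9. Two bonds are new: C9-C8 and O7-C2. C9-S5 drops to a single bond, C8-C2 drops to a single bond, and the charges on S5 and O7 are gone. The changed group sits on C9 on both sides, directly on an atom whose bonds change; its fluorines are further off, on the benzene ring.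

The four reaction energies are electronic energies, computed at B3LYP-D3(BJ)/def2-SVP; structures are not part of the comparison: reactants and products are the gas-phase ones in both media; lower means more negative or less positive, and a lower member is named only where the two differ by more than 1.0 kcal/mol; for both members the reaction energy is taken between the separate, relaxed molecules of the two sides, right-hand side less left-hand side.

In the gas phase, -39.2 kcal/mol is computed as the reaction energy of the 2-fluorophenyl member, -39.5 kcal/mol as that of the pentafluorophenyl member: too close to call, the difference being 0.3 kcal/mol.

The 2-fluorophenyl member's reaction energy in a conductor-like polarizable continuum model of acetonitrile amounts to -35.6 kcal/mol, the pentafluorophenyl member's to -36.8 kcal/mol; the pentafluorophenyl member's reaction energy is the lower of the two, by 1.2 kcal/mol.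

Run the pentafluorophenyl member's reaction forwards and the 2-fluorophenyl member's backwards, on paper: the energy of that exchange is the pentafluorophenyl member's reaction energy less the 2-fluorophenyl member's.

As the medium changes, the 2-fluorophenyl member's reaction energy shifts by +3.6 kcal/mol, the pentafluorophenyl member's by +2.7 kcal/mol; the difference reads -0.3 kcal/mol in the gas phase and -1.2 kcal/mol in the conductor-like model of acetonitrile and so changes by 0.9 kcal/mol.

For this class the count runs over 480 pairs, which draw on 376 reactions: 0.6 kcal/mol is the median size of a difference's change, 3.4 kcal/mol that of a reaction energy's shift; in eight pairs out of ten the change is 1.1 kcal/mol or less; a lower member can be named in the gas phase in 374 pairs: in the conductor-like model of acetonitrile the same member is lower in 338, the other in none, and the call is too close in 36; this pair was itself counted.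

Looking ahead to the next pair of this class, take the difference in the conductor-like model of acetonitrile to be its value in the gas phase: within 1.1 kcal/mol of that value eight times out of ten; the lower member stays the lower in 338 of 374 pairs that can be ranked; the 0.6 kcal/mol of a difference compares with 3.4 kcal/mol for a reaction energy on its own: at least double; the counts compare one setting with the other and give no verdict on the continuum model.

For this pair the rule is off by 0.9 kcal/mol, a miss within the 1.1 kcal/mol that covers eight pairs in ten; and a ranking is possible in the conductor-like model of acetonitrile (the pentafluorophenyl member lower) but not in the gas phase.

How often such an estimate holds was counted on some computed cases of the class; for further cases it may hold less often.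

A basis as small as def2-SVP describes oxidised sulfur poorly. The gas-phase reaction energies are better taken from ωB97M-V/def2-TZVP, which on the same geometries gives -32.7 kcal/mol for the 2-fluorophenyl member and -32.9 kcal/mol for the pentafluorophenyl member.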